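Which bonds have to be made and broken, atom label by atom label, can be read from `C[C:9]1=[CH:6][CH:7]=[CH:3]CC1.CC(=O)[C:8]#[CH:5]>>CC(=O)[C:8]1=[CH:5][C@H:3]2CC[C@:9]1(C)[CH:6]=[CH:7]2`. The step drawn here, read from left to right, is a Diels-Alder reaction with an alkyne as the dienophile. Turning an acyl group about its bond to the alkyne carbon can give more than one saddle point, and only one of them is given here, so its barrier is not shown to be the lowest; in a check of twelve reactions of ester and ketone alkynes (b3lyp-d3bj with def2-svp, three starts each, one group turned) two or three were found, the next about as high as the lowest on ten. The diene is a six-membered carbon ring with double bonds at C9-C6 and C7-C3, linked by the single bond C6-C7; two methylene carbons close the ring from C3 back to C9. C9 carries a methyl group, C3, C6 and C7 a hydrogen each. The alkyne is a methyl ketone: C8 carries the acetyl group, and the terminal carbon C5 carries a hydrogen. Two bonds form, C9-C8 and C3-C5. C9-C6 drops to a single bond, C7-C3 drops to a single bond, C6-C7 rises to a double bond, and the triple bond C8-C5 becomes a double bond. The product is bicyclic: C9 and C3 are its bridgeheads, linked by three two-carbon bridges, namely C6-C7, C8-C5 and the two methylene carbons. C9 is now a quaternary carbon with its methyl group, C3 has one hydrogen, and the acetyl group stands on the alkene carbon C8, bonded to C9. The geometries come from B3LYP-D3(BJ)/def2-SVP; the barriers, electronic energies in the gas phase, count from the separated molecules. From B3LYP/def2-SVP to B3LYP-D3(BJ)/def2-SVP this step's barrier goes from 16.5 kcal/mol to 6.1 kcal/mol: by -10.4 kcal/mol. Over 377 steps of the class, computed alike, that change has a median of -9.7 kcal/mol; its middle eight tenths run from -11.3 kcal/mol to -8.0 kcal/mol: this step lies inside that span. On a next step computed alike the B3LYP/def2-SVP barrier and the class's median together estimate the barrier that B3LYP-D3(BJ)/def2-SVP would give, allowance 1.7 kcal/mol: for eight of ten or more of the counted steps the allowance was enough. The bare distance between this step's two barriers is 10.4 kcal/mol; adding the median gives 6.8 kcal/mol and leaves 0.7 kcal/mol: within the allowance. The 377 steps counted do not include this step. B3LYP-D3(BJ)/def2-SVP puts this step's barrier too low: on the same geometries ωB97M-V/def2-TZVP gives 15.8 kcal/mol.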